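`O=[S@@:1]1[CH2:7][C:4](c2cccnc2)=[CH:9][CH2:5][O:3]1`

Six atoms make up the ring of the reactant: S1, O3, C5, C9, C4 and C7. S1 carries a doubly bonded oxygen outside the ring and is bonded to O3 and to C7. O3 links on to the methylene carbon C5, and C7 is a second methylene, joined to C4. C4 bears a pyridine ring and is double-bonded to C9, which leads on to C5.

What does the drawn reaction do to this ring? It reads `O=[S@@:1]1[CH2:7][C:4](c2cccnc2)=[CH:9][CH2:5][O:3]1>>O=[S:1]=[O:3].c1cncc([C:4](=[CH2:7])[CH:9]=[CH2:5])c1`. As drawn, from left to right, this step is a retro-hetero-Diels-Alder loss of sulfur dioxide from a sultine to a diene. On the two sides as drawn, C7-S1 breaks and C5-O3 breaks. C7-C4 rises to a double bond, and so does C9-C5. C4-C9 drops to a single bond, while O3-S1 rises to a double bond.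

What should this cost? The forecaster reasoned that both breaking bonds were weak single bonds. The forecaster expected the pyridine ring on C4 to lower the barrier through conjugation with the emerging diene. For the overall energy, the forecaster reasoned that the lost single bonds would be stronger than the pi bonds gained. It expected conjugation with the pyridine ring to make up for this only in part. The electronic reaction energy should therefore be positive.

How high is the saddle point? Unless something else is named, an energy here is an electronic energy at ωB97M-V/def2-TZVP on geometries from B3LYP-D3(BJ)/def2-SVP in the gas phase, and a barrier is counted from the reactant at its lowest located minimum. This step's numbers are for its exo transition state, which lies above the endo one. The calculation places it at a barrier in electronic energy above the reactant at its lowest located minimum at ωB97M-V/def2-TZVP//B3LYP-D3(BJ)/def2-SVP in the gas phase that comes to 26.0 kcal/mol. The blind forecast of 24.0 kcal/mol for the barrier in electronic energy above the reactant at its lowest located minimum at ωB97M-V/def2-TZVP//B3LYP-D3(BJ)/def2-SVP in the gas phase came out 2.0 kcal/mol too low, which counts as a hit.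

What happens when the bare electronic energy gives way to other kinds of energy? Zero-point energy is the vibrational energy that a molecule keeps even at absolute zero. With that term the saddle point sits at a barrier in electronic energy with zero-point energy above the reactant at its lowest located minimum at ωB97M-V/def2-TZVP//B3LYP-D3(BJ)/def2-SVP in the gas phase that comes to 24.2 kcal/mol. Enthalpy comes next, with a barrier in enthalpy above the reactant at its lowest located minimum at ωB97M-V/def2-TZVP//B3LYP-D3(BJ)/def2-SVP in the gas phase that comes to 24.4 kcal/mol. Free energy shows a barrier in free energy (harmonic, 1 atm) above the reactant at its lowest located minimum at ωB97M-V/def2-TZVP//B3LYP-D3(BJ)/def2-SVP in the gas phase that comes to 24.2 kcal/mol. Another treatment of the low modes yields a barrier in free energy (low modes after Grimme, 1 atm) above the reactant at its lowest located minimum at ωB97M-V/def2-TZVP//B3LYP-D3(BJ)/def2-SVP in the gas phase that comes to 24.1 kcal/mol. Moving to the other standard state yields a barrier in free energy (harmonic, 1 M) above the reactant at its lowest located minimum at ωB97M-V/def2-TZVP//B3LYP-D3(BJ)/def2-SVP in the gas phase that comes to 24.2 kcal/mol. With both changes, the calculation reports a barrier in free energy (low modes after Grimme, 1 M) above the reactant at its lowest located minimum at ωB97M-V/def2-TZVP//B3LYP-D3(BJ)/def2-SVP in the gas phase that comes to 24.1 kcal/mol.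

From where is the climb counted? The path has a starting point of its own. From that point the calculation reports a barrier in electronic energy above the minimum at the reactant end of the path at ωB97M-V/def2-TZVP//B3LYP-D3(BJ)/def2-SVP in the gas phase that comes to 23.0 kcal/mol.

Where does the step lead? The step comes with a reaction energy in electronic energy between the minima at the two ends of the path at ωB97M-V/def2-TZVP//B3LYP-D3(BJ)/def2-SVP in the gas phase that comes to 4.9 kcal/mol. The same ends show a reaction energy in electronic energy between the minima at the two ends of the path at B3LYP-D3(BJ)/def2-SVP in the gas phase that comes to 7.3 kcal/mol. The two sides give a reaction energy in electronic energy between the separate, relaxed molecules of the two sides at ωB97M-V/def2-TZVP//B3LYP-D3(BJ)/def2-SVP in the gas phase that comes to 10.0 kcal/mol. The blind forecast of 7.0 kcal/mol for the reaction energy in electronic energy between the separate, relaxed molecules of the two sides at ωB97M-V/def2-TZVP//B3LYP-D3(BJ)/def2-SVP in the gas phase came out 3.0 kcal/mol too low.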